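On the board we have `CCOC(=O)[CH2:6][C:2](C)(C)[N+:3](=[O:9])[O-:7]>>CCOC(=O)[CH:6]=[C:2](C)C.[N:3](=[O:9])[OH:7]`, and we begin with what sits where. C2 carries two methyl groups and the nitro group, bonded through N3. Its neighbour C6 carries the ester group and two hydrogens, one of which is H6. O7 and O9 are the two oxygens on N3.

The step drawn here, read from left to right, is a five-centre loss of nitrous acid from a nitroalkane.

What has to happen? H6 leaves C6 and ends on O7, so H6-C6 breaks and H6-O7 forms. C2-N3 breaks as well, and the nitrogen departs with both its oxygens. C6-C2 rises to a double bond, with the ester group at one end and the two methyl groups at the other.

That leaves us with three questions. Does all of this happen in a single passage, or does one bond go while the others wait? Do the two bonds to H6 change as a pair? And where between the two ends of the path does the saddle point lie?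

Let us start with lengths. In the reactant we have H6-C6 at 1.10 Å at the reactant end of the path and C2-N3 at 1.55 Å. The saddle point shows 1.22 Å for H6-O7 and 1.43 Å for H6-C6 and 2.12 Å for C2-N3 at the transition state.

Now we put bond orders beside those lengths. The charges are IAO charges and the bond orders are of Wiberg's kind, in the IAO basis, at B3LYP-D3(BJ)/def2-SVP. Along the path the bonds change in one stage, and along the path H6-C6 and H6-O7 change together. At the transition state, C2-N3 and H6-C6 are about equally far along, and the bond order of C2-N3 at the transition state, 0.29, is smaller than that of H6-C6, 0.37. On average the three forming and breaking bonds stand at 62% of their change in bond order at the transition state, and this is a late transition state. The calculation puts the step at a synchronicity of 0.97 at the transition state.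

What does H6 carry as it crosses from C6 to O7? We find 0.16 e on H6 at the reactant end of the path and 0.30 e on H6 at the transition state. And what of the nitrogen as it parts from C2? Here we find 0.55 e on N3 at the reactant end of the path and 0.32 e on N3 at the transition state.

Now the energies. The level is ωB97M-V/def2-TZVP//B3LYP-D3(BJ)/def2-SVP in the gas phase, the energies are given in electronic energy with zero-point energy and a barrier is counted from the reactant at its lowest located minimum, unless something else is named. How high is the climb to this saddle point? The calculation gives a barrier of 37.5 kcal/mol above the reactant at its lowest located minimum, in electronic energy with zero-point energy at ωB97M-V/def2-TZVP//B3LYP-D3(BJ)/def2-SVP in the gas phase. And where does the step end? It closes with a 15.7 kcal/mol reaction energy between the separate, relaxed molecules of the two sides, in electronic energy with zero-point energy at ωB97M-V/def2-TZVP//B3LYP-D3(BJ)/def2-SVP in the gas phase.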